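Which bonds change in this step, and what sits at the atoms that react?

Begin with the groups on the reacting atoms in the drawing: `C[N+:3]([C-:2](F)[CH:7]=[CH2:1])=[CH2:9]>>C[N:3]1[C:2](F)=[CH:7][CH2:1][CH2:9]1`. The step drawn here, read from left to right, is a 1,5-electrocyclisation of a C-vinyl azomethine ylide.

On the left, C2 carries a fluorine and a formal negative charge, and it is bonded to N3 and to the vinyl group, whose inner carbon is C7 and whose methylene end is C1. N3 carries a methyl group and a formal positive charge, and it is double-bonded to C9, a second methylene end. On the right stands a neutral five-membered ring of N3, C2, C7, C1 and C9. The new bond is C9-C1, which closes that ring, and no link between two atoms is gone. N3-C9 drops to a single bond, C7-C1 drops to a single bond, and C2-C7 rises to a double bond.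

Each reaction energy is taken between the reactant and the product, each at its lowest located minimum; electronic energies in the gas phase are used throughout; the two levels differ in how the energy is computed, not in the structures: the geometries are those of B3LYP-D3(BJ)/def2-SVP. This step's reaction energy is -39.8 kcal/mol at B3LYP-D3(BJ)/def2-SVP and -36.4 kcal/mol at B3LYP-D3(BJ)/def2-TZVP, a shift of +3.4 kcal/mol. For this class (124 counted steps), the shift has a median of +2.9 kcal/mol, eight of ten from +2.3 kcal/mol to +3.9 kcal/mol; this step, one of those counted, lies inside that span. On a further step of the class, the reaction energy at B3LYP-D3(BJ)/def2-TZVP is estimated as the one at B3LYP-D3(BJ)/def2-SVP plus 2.9 kcal/mol, usually to within 1.0 kcal/mol (how far that span reaches from its median); that margin is on the change of level alone. Applied to this step, the rule turns -39.8 kcal/mol into -36.9 kcal/mol (plus 2.9 kcal/mol); the value computed at B3LYP-D3(BJ)/def2-TZVP is -36.4 kcal/mol; the two values lie 0.5 kcal/mol apart, inside the margin.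

How often such an estimate holds was counted on some computed cases of the class; for further cases it may hold less often.

On the same geometries the more reliable ωB97M-V/def2-TZVP gives this step a reaction energy of -48.2 kcal/mol.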